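The three-nitrogen chain `CCOC(=O)[N-:7]/[N+:4](C)=[N:2]/C` has a substituent on each of its atoms. N7, at one end, bears a formal negative charge and the ester group. N4, in the middle, bears a formal positive charge and a methyl group. N2, at the other end, bears a methyl group and is drawn with a double bond to N4. The alkyne `C[C:9]#[CH:1]` has two unlike ends as well: C9 bears a methyl group, and C1 bears a hydrogen.

Each end of the chain can bond to either end of the alkyne, and two pairings are possible. Path 1 is drawn as `CCOC(=O)[N-:7]/[N+:4](C)=[N:2]/C.C[C:9]#[CH:1]>>CCOC(=O)[N:7]1[N:4](C)[N:2](C)[CH:1]=[C:9]1C`. On this path N2-C1 and N7-C9 form, and the methyl-bearing C9 comes to stand beside the ester-bearing N7. Path 2 is drawn as `CCOC(=O)[N-:7]/[N+:4](C)=[N:2]/C.C[C:9]#[CH:1]>>CCOC(=O)[N:7]1[N:4](C)[N:2](C)[C:9](C)=[CH:1]1`. On this path N2-C9 and N7-C1 form, and C9 comes to stand beside the methyl-bearing N2. Both products contain a ring of five atoms made of N7, N4, N2 and the two alkyne carbons. N2-N4 drops to a single bond and C1-C9 drops from a triple to a double bond on both paths. The two products differ in where the methyl group from the alkyne stands.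

From the structures alone, one would expect the ester group on N7 to make the chain rather electrophilic as a whole. The forecaster reasoned that N2 next to the positively charged N4 would be its most electrophilic site. It reasoned that the methyl group on C9 would make C1 the more nucleophilic end of the alkyne. The forecaster thought that C9 would tolerate developing positive character better and should be the end that an anionic nitrogen would approach. The forecaster argued that path 1 would pair C1 with N2 and C9 with N7 and would meet both tendencies at once. The forecaster judged that path 2 would cross both pairings. The forecaster expected that path 1 would have the lower barrier.

Energies enter here, and with them a convention: barriers are counted from the separated molecules; unless something else is named they are given in electronic energy, in the gas phase, at ωB97M-V/def2-TZVP//B3LYP-D3(BJ)/def2-SVP. The blind forecast that path 1 would have the lower barrier does not hold: the barrier in electronic energy above the separated molecules at ωB97M-V/def2-TZVP//B3LYP-D3(BJ)/def2-SVP in the gas phase on path 2, 12.7 kcal/mol, and that on path 1, 12.1 kcal/mol, are about the same.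

Each path passes through a transition state in which the reacting atoms form a ring of five atoms. What do the two new bonds look like at these points? The optimised structure on path 1 has lengths of 2.08 Å for N2-C1 and 2.28 Å for N7-C9 at the transition state of path 1. The optimised structure on path 2 has lengths of 2.18 Å for N2-C9 and 2.14 Å for N7-C1 at the transition state of path 2.

With both saddle points in view, their heights can be set against each other. The barrier in electronic energy above the separated molecules at ωB97M-V/def2-TZVP//B3LYP-D3(BJ)/def2-SVP in the gas phase of path 1 and that of path 2 lie 0.6 kcal/mol apart, which counts as about the same. Path 1 and path 2 lie too close to name a winner.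

For the progress of the bonds one measure is needed: by bond order is meant the Wiberg bond order in the IAO basis, at B3LYP-D3(BJ)/def2-SVP. Where do the two transition states stand on the way from the separated molecules to the ring? The transition state is early in both paths. The forming bonds of the two paths can then be set side by side: the mean share of their change in bond order that the two forming bonds have made at the transition state of path 2, 31%, and that at the transition state of path 1, 30%, are about the same. How evenly do the two new bonds of each path advance? The synchronicity at the transition state of path 2, 0.97, is larger than that at the transition state of path 1, 0.88. Path 2 can be read bond by bond as well: at the transition state of path 2, N7-C1 and N2-C9 are about equally far along.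

And the two ring products, set against the starting molecules? The reaction energy in electronic energy between the separate, relaxed molecules of the two sides at ωB97M-V/def2-TZVP//B3LYP-D3(BJ)/def2-SVP in the gas phase on path 2, -62.6 kcal/mol, and that on path 1, -62.3 kcal/mol, are about the same. A second pair of barriers stands beside the first: the barrier in electronic energy above the separated molecules at B3LYP-D3(BJ)/def2-SVP in the gas phase on path 1, 6.0 kcal/mol, is lower than that on path 2, 7.2 kcal/mol.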